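`[H]/N=[CH:9]\[CH:3]=[C:4](/N)O`

Let us start with what sits on the reacting atoms. C4 carries an amino group and a hydroxyl group, and it is double-bonded to C3. C3 bears one hydrogen of its own and links C4 to C9. C9 is an imine carbon: it is double-bonded to a nitrogen that carries a hydrogen, and it also holds H9. Here is the whole change as we draw it: `[H]/N=[CH:9]\[CH:3]=[C:4](/N)O>>N=[C:9]=[CH:3][CH:4](N)O`.

Reading across the arrow, we see H9 leave C9 and land on C4, with C3 between the two carbons. So C4-H9 forms and C9-H9 breaks. C3-C9 rises to a double bond, and C4-C3 drops to a single bond. On the right, C9 has two double bonds, one to nitrogen and one to C3. C4 now has four single bonds, to the amino group, the hydroxyl group, the former H9 and C3. At the transition state the reacting atoms form a ring of four atoms.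

What should such a shift cost? A forecaster saw only these structures and the bonds that change. The forecaster reasoned that H9 would be poorly bonded to both carbons at once in that bridge. It reasoned that the orbital overlap would be unfavourable there. The forecaster argued that the reactant would give up its conjugation, and that the step should therefore end uphill. The forecaster thought that the two groups on C4 would make that carbon an unwilling acceptor for a hydrogen leaving as something close to a hydride. The forecaster concluded that all these costs would add to the barrier.

The forecaster reasoned that H9 would have to be largely detached from C9 before C4 could bond to it. It concluded that C9-H9 would change before C4-H9. The forecaster judged that an uphill step of this kind should have a transition state resembling the product, which would make it late. With a single hydrogen moving and no intermediate, the path should run in one stage.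

Now we turn to the calculation. Energies are given in electronic energy at B3LYP-D3(BJ)/def2-SVP in the gas phase, unless something else is named, and a barrier is counted from the minimum at the reactant end of the path. For the bonds along the path, the bond orders are of Wiberg's kind, in the IAO basis.

Let us stop on the path and ask where H9 stands between C9 and C4. 6% into the stretch of the path in which the bonds change, the electronic energy at B3LYP-D3(BJ)/def2-SVP in the gas phase stands at 54.1 kcal/mol above the minimum at the reactant end of the path; C4-H9 is 1.96 Å long (bond order 0.04), C9-H9 is 1.15 Å long (0.85).

Next we go to the top of the climb. Where does the transition state lie? The transition state comes at 49% of the stretch of the path in which the bonds change. For the climb to that point the calculation finds a barrier of 73.1 kcal/mol in electronic energy above the minimum at the reactant end of the path at B3LYP-D3(BJ)/def2-SVP in the gas phase. Beside it stands a barrier of 75.4 kcal/mol in electronic energy above the minimum at the reactant end of the path at ωB97M-V/def2-TZVP//B3LYP-D3(BJ)/def2-SVP in the gas phase. On the height of the climb: the blind forecast of 64.0 kcal/mol for the barrier in electronic energy above the minimum at the reactant end of the path at B3LYP-D3(BJ)/def2-SVP in the gas phase came out 9.1 kcal/mol too low. As to the place of the saddle point, the blind forecast that the transition state would be late does not hold: judged by how far the bond changes have come, the transition state is central.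

Do C9-H9 and C4-H9 change together or one after the other? C9-H9 reaches half of its change at 48% of the stretch of the path in which the bonds change. C4-H9 reaches half of its change at 56% of that stretch. The blind forecast that C9-H9 would change before C4-H9 along the path has the numbers leaning in its favour: they put C9-H9 ahead, though not by enough on every measure for a firm call. For the shape of the path, the forecast that the path would run in one stage holds: along the path the bonds change in one stage.

We move on along the path and read the same two bonds to H9 once more. 100% into the stretch of the path in which the bonds change, the electronic energy at B3LYP-D3(BJ)/def2-SVP in the gas phase stands at 46.4 kcal/mol above the minimum at the reactant end of the path; C4-H9 is 1.14 Å long (bond order 0.86), C9-H9 is 1.93 Å long (0.03).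

At 100% of that stretch the path is not yet at its end: the energy there lies 23.1 kcal/mol above the minimum at the product end of the path. The calculation gives a reaction energy of 23.3 kcal/mol in electronic energy between the minima at the two ends of the path at B3LYP-D3(BJ)/def2-SVP in the gas phase.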